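The bonds to be made and broken can be read off the labels of the step as drawn: `C[C@@H:1]1[C:6](=O)[CH:3]=[C:4]1c1ccccc1>>C/[CH:1]=[C:4](\c1ccccc1)[CH:3]=[C:6]=O`. The reactant has a four-membered ring. C6 carries the ketone oxygen, C1 a methyl group and C4 a phenyl group, and C3 and C4 share the ring double bond. C6-C1 breaks. No bond forms between atoms that were apart. C4-C1 rises to a double bond. C3-C4 drops to a single bond. C6-C3 rises to a double bond, and C6 ends up doubly bonded to both C3 and its oxygen. As drawn, from left to right, this step is an electrocyclic ring opening of a cyclobutenone to a vinylketene.

Anyone planning around this step has two plain questions. How high is the barrier? And how much does that number depend on the level chosen? The saddle point and the minima on both sides were optimised at B3LYP-D3(BJ)/def2-SVP in the gas phase, and every other level here is a single point on those structures. Unless something else is named, an energy here is an electronic energy at B3LYP-D3(BJ)/def2-SVP in the gas phase, and a barrier is counted from the reactant at its lowest located minimum.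

Start with the dispersion term. At B3LYP-D3(BJ)/def2-SVP, in electronic energy, the D3(BJ) dispersion term moves the barrier, counted from the reactant at its lowest located minimum, by 0.6 kcal/mol, which counts as about the same. Now for the third level. Set against B3LYP-D3(BJ)/def2-SVP, M06-2X/def2-TZVP//B3LYP-D3(BJ)/def2-SVP raises the barrier, counted from the reactant at its lowest located minimum, by 1.9 kcal/mol, both in electronic energy in the gas phase. Then there is the fourth level. Set against B3LYP-D3(BJ)/def2-SVP, ωB97M-V/def2-TZVP//B3LYP-D3(BJ)/def2-SVP raises the barrier, counted from the reactant at its lowest located minimum, by 2.8 kcal/mol, both in electronic energy in the gas phase.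

How high, then, is the barrier itself at each level? Keeping the structures of the saddle point and of the minima on both sides as B3LYP-D3(BJ)/def2-SVP gave them, the barrier in electronic energy above the reactant at its lowest located minimum in the gas phase is 25.2 kcal/mol at B3LYP-D3(BJ)/def2-SVP, 25.8 kcal/mol at B3LYP/def2-SVP, 27.1 kcal/mol at M06-2X/def2-TZVP and 28.0 kcal/mol at ωB97M-V/def2-TZVP.

One question remains, and it concerns the two ends of the step: the ring on the left and the open chain on the right. How do they stand relative to each other at each level? The calculation arrives at a reaction energy of 1.0 kcal/mol at B3LYP-D3(BJ)/def2-SVP in the gas phase, in electronic energy, between the reactant and the product, each at its lowest located minimum. Next comes a reaction energy of 2.1 kcal/mol at B3LYP/def2-SVP//B3LYP-D3(BJ)/def2-SVP in the gas phase, in electronic energy, between the reactant and the product, each at its lowest located minimum. After that stands a reaction energy of 0.1 kcal/mol at M06-2X/def2-TZVP//B3LYP-D3(BJ)/def2-SVP in the gas phase, in electronic energy, between the reactant and the product, each at its lowest located minimum. The fourth level closes the set with a reaction energy of 2.1 kcal/mol at ωB97M-V/def2-TZVP//B3LYP-D3(BJ)/def2-SVP in the gas phase, in electronic energy, between the reactant and the product, each at its lowest located minimum.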